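Bonds to make and break, by atom label, read off `CS[c:8]1o[cH:3][cH:6][cH:7]1.N#C[C:1]#[C:4]C#N>>CS[C@@:8]12O[C@@H:3]([CH:6]=[CH:7]1)[C:4](C#N)=[C:1]2C#N`: C8-C1 and C3-C4 form, and nothing breaks outright. As drawn, from left to right, this step is a Diels-Alder reaction with an alkyne as the dienophile.

Notes to self on the partners. The diene is `CS[c:8]1[cH:7][cH:6][cH:3]o1`, a furan ring with a methylsulfanyl group on C8. Going round the ring from C8, the atoms are the ring oxygen, C3, C6, C7, and back to C8. The ring oxygen is bonded to C8 and to C3, and those two carbons are the ends of the diene. C3, C6 and C7 each carry one hydrogen; C8 carries the sulfur, and the sulfur carries a methyl group. In the Kekulé drawing the double bonds are C8-C7 and C6-C3, with the single bond C7-C6 between them.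

The dienophile is `N#C[C:1]#[C:4]C#N`. Its triple bond is C1-C4, and C1 and C4 each carry one cyano group. Swapping the labels C1 and C4 gives the same molecule.

Now the pairing: C8 bonds to C1, and C3 bonds to C4. Within the diene, C8-C7 drops to a single bond, C6-C3 drops to a single bond, and C7-C6 rises to a double bond. C1-C4 is a triple bond in the alkyne and a double bond in the product.

The product is `CS[C@:8]12[CH:7]=[CH:6][C@H:3](O1)[C:4](C#N)=[C:1]2C#N`. New in it is a carbocycle made of C8, C1, C4, C3, C6 and C7, with the oxygen as a bridge between C8 and C3. C8 now bears the methylsulfanyl group, the oxygen, C1 and C7, and C3 bears its hydrogen, the oxygen, C4 and C6. These two carbons are the stereocentres of the drawn product.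

B3LYP-D3(BJ)/def2-SVP, gas phase, for energies, geometries and harmonic frequencies alike; in this class two molecules meet at the saddle point, and both barriers count from the separated molecules. Vibrations keep half a quantum each even at absolute zero: the zero-point energy; its change on the way to the saddle point goes into the barrier. The barrier goes from 9.8 kcal/mol in electronic energy to 10.3 kcal/mol with zero-point energy: by +0.5 kcal/mol. 78 reactions counted for the class: a median correction of +1.0 kcal/mol, four in five between +0.6 kcal/mol and +1.2 kcal/mol. What to try on a further reaction of the class: add 1.0 kcal/mol, allow a margin of 0.4 kcal/mol; at least four cases in five stayed inside that. This reaction's own sum, 10.8 kcal/mol, misses the computed 10.3 kcal/mol by 0.5 kcal/mol: outside the margin.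

How often such an estimate holds was counted on some computed cases of the class; for further cases it may hold less often.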